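How high is the barrier of the step `C/[N+:2]([CH2-:3])=[CH:8]\C.C[C:4]#[C:7]c1cccnc1>>C[N:2]1[CH2:3][C:7](c2cccnc2)=[C:4](C)[C@H:8]1C`, how long are its two forming bonds at the transition state, and where on the path does that transition state stand?

The forecaster reasoned that the bare methylene end C3 would be the more open and more carbanion-like terminus of the ylide. It expected C3 to advance furthest toward C7. The forecaster argued that the pyridyl ring on C7 should accept electron density from the attacking end, a mistaken reason to favour C7, since an acceptor there makes the far carbon C4 the electrophilic one. It pictured the methyl groups on C8 and C4 meeting each other, and it concluded that C8-C4 would stay the longer and looser of the two forming bonds. The forecaster judged the ylide to be a reactive and high-lying dipole. It judged the alkyne to be only weakly activated, since one methyl group should donate and the pyridyl ring should withdraw only mildly. The substituents on both alkyne carbons and the methyl group on C8 should add to the cost, and the forecaster assumed an entropic penalty for tying two partners into one rigid transition state. It concluded that these costs would set the barrier above the complex of the two partners. The forecaster argued that a strongly exergonic step should have no late transition state, and it concluded that the transition state would be central.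

The step drawn here, read from left to right, is a 1,3-dipolar cycloaddition of an azomethine ylide to an alkyne. Partner A is `[CH2-:3]/[N+:2](C)=[CH:8]/C`, which bears N2, C3 and C8, and partner B is `C[C:4]#[C:7]c1cccnc1`, which bears C4 and C7. Read from the drawing, two bonds form, C8-C4 and C3-C7, and the ring that they close holds N2, C3, C7, C4 and C8. C8-N2 drops to a single bond, and C4-C7 is drawn triple in partner B and double in the product. Three atoms of the new ring come from partner A and two from partner B. In the drawing of partner A, N2 bears a formal positive charge and C3 a formal negative charge, while the product is neutral. The product keeps the pyridyl ring on C7, the methyl group on C4 and the methyl group on C8.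

The first thing to settle is how long the two forming bonds are at the transition state. The optimised structure of that saddle point has a C8-C4 distance of 2.49 Å at the transition state. The forecast of 2.35 Å for C8-C4 came out 0.14 Å too short, which counts as a hit. The same structure also shows a C3-C7 distance of 2.61 Å. The forecast of 2.20 Å for C3-C7 came out 0.41 Å too short. The guess that C8-C4 would stay the longer of the two forming bonds does not hold: C3-C7 is the longer. The finished ring has a C8-C4 distance of 1.53 Å at the product end of the path and a C3-C7 distance of 1.53 Å.

Next come the frontier orbitals of the two partners. The calculation places the HOMO of partner A at -3.9 eV at B3LYP-D3(BJ)/def2-SVP and the LUMO of partner B at -1.2 eV at B3LYP-D3(BJ)/def2-SVP. The opposite pairing involves the HOMO of partner B at -6.5 eV at B3LYP-D3(BJ)/def2-SVP and the LUMO of partner A at 0.1 eV at B3LYP-D3(BJ)/def2-SVP. The gap from the HOMO of partner A to the LUMO of partner B at B3LYP-D3(BJ)/def2-SVP, 2.7 eV, is smaller than the gap from the HOMO of partner B to the LUMO of partner A at B3LYP-D3(BJ)/def2-SVP, 6.7 eV.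

The next matter is what it costs to bring the partners to the saddle point. Energies are given in free energy (low modes after Grimme, 1 atm) at ωB97M-V/def2-TZVP//B3LYP-D3(BJ)/def2-SVP in the gas phase and a barrier is counted from the complex of the two partners, unless something else is named. Partner A pays an electronic distortion energy of partner A of 3.5 kcal/mol at B3LYP-D3(BJ)/def2-SVP in the gas phase. Partner B pays an electronic distortion energy of partner B of 6.0 kcal/mol at B3LYP-D3(BJ)/def2-SVP in the gas phase. Against these two costs stands an electronic interaction energy of -13.5 kcal/mol between the two distorted partners at the transition state at B3LYP-D3(BJ)/def2-SVP in the gas phase. The climb itself comes out as a barrier of 7.1 kcal/mol at ωB97M-V/def2-TZVP//B3LYP-D3(BJ)/def2-SVP in the gas phase, in free energy (low modes after Grimme, 1 atm), above the complex of the two partners. The blind forecast of 19.0 kcal/mol for the barrier in free energy (low modes after Grimme, 1 atm) above the complex of the two partners at ωB97M-V/def2-TZVP//B3LYP-D3(BJ)/def2-SVP in the gas phase came out 11.9 kcal/mol too high. Over the whole step, the calculation gives a reaction energy of -72.2 kcal/mol at ωB97M-V/def2-TZVP//B3LYP-D3(BJ)/def2-SVP in the gas phase, in free energy (low modes after Grimme, 1 atm), between the minima at the two ends of the path.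

What remains is the character of the saddle point. The path runs in one stage, and the saddle point has a single imaginary frequency of 208i cm-1. C8-C4 makes up 60% of the stretching of the two forming bonds in the imaginary mode, and C3-C7 makes up 40% of the stretching of the two forming bonds in the imaginary mode. The charges are IAO charges and the bond orders are of Wiberg's kind, in the IAO basis, at B3LYP-D3(BJ)/def2-SVP. Between the partners, partner A has given up 0.19 e of charge at the transition state, and partner B has taken up 0.19 e of charge at the transition state. The transition state shows C8-N2 with a bond order of 1.32 at the transition state, C3-N2 with a bond order of 1.37 and C4-C7 with a bond order of 2.53. Of the two forming bonds, the same point shows C8-C4 with a bond order of 0.20 and C3-C7 with a bond order of 0.14. C8-C4 stands at 20% of its change in bond order, and C3-C7 stands at 15% of its change in bond order. On average the two forming bonds stand at 17% of their change in bond order. The blind forecast that the transition state would be central does not hold: the saddle point is early.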